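On both sides of this step, ruthenium holds on to its carbon monoxide, its pincer and the hydride that carries no label, and the ketone keeps its dichlorophenyl ring and its bromophenoxy arm throughout. All the action sits among the metal, the pincer nitrogen and the carbonyl group.

The partners are a ruthenium dihydride pincer complex and an aryl ketone, a dichlorophenyl phenoxymethyl ketone: `Clc1ccc([C:6](COc2ccccc2Br)=[O:4])c(Cl)c1.[RuH2:1]<-1<-2(<-[C-]#[O+])<-[NH:5](CC[P]2(C)C)CC[P]1(C)C>>Clc1ccc([C@@H:6](COc2ccccc2Br)[O-:4])c(Cl)c1.[RuH+:1]<-1<-2(<-[C-]#[O+])<-[P](CC[NH:5]1CC[P]2(C)C)(C)C`. OrbMol v2 (a neural network potential) provided coordinates and energies. Reading the drawing first, in the drawing an arrow marks a bond for which the ligand gives both electrons. In the starting complex Ru1 carries carbon monoxide and an amine pincer with two dimethylphosphino arms. Each arm forms a five-membered ring with the metal through N5, which also carries H5. The two drawn molecules lie together as one complex at the start. This is one step of the cycle, from a complex taken as already formed. The labels to watch are H1 on Ru1, H5 on N5, and the carbonyl pair C6 and O4. In the drawing C6-H1 forms while Ru1-H1 breaks. The drawing shows a hydride transfer from ruthenium to a carbonyl carbon, which gives an ion pair. On the product side C6 carries the former H1, O4 bears the negative charge, ruthenium bears the positive one, and C6 has become a stereocentre.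

The drawing leaves several things open. How far along is H1 in the transition structure? Does H5 already reach for O4 there? What happens to the carbonyl and to the Ru1-N5 bond? At the end, has H1 really let go of the metal, and where does H5 sit? What does the climb cost?

Take H1 first. C6-H1 stands at 1.76 Å in the transition state, and at the transition state Ru1-H1 comes to 1.75 Å. The angle Ru1-H1-C6 measures 147° in the transition structure. Now the other hydrogen. O4···H5 is 1.82 Å at the saddle, and at the transition state N5-H5 stands at 1.03 Å. The angle N5-H5-O4 measures 161° in the transition state. For the frame around them, at the transition state O4-C6 is 1.24 Å, and Ru1-N5 is 2.19 Å at the saddle. No bond lengths are given for the start and the end, as too few were checked. At the end H1 still bridges to Ru1, though no bond is drawn. At the end H5 is still on N5 and holds O4, and the two ions lie together as a pair.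

Now the energies. OrbMol v2 aims to copy ωB97M-V/def2-TZVPD, and a small network taught at that level on like steps corrected the electronic energies. Zero-point energy is left out of the electronic energies, while a hydrogen moves in this step. Gas-phase electronic energy is meant, measured from the starting minimum. From that reference the hydride transfer takes a climb of 2.3 kcal/mol to the saddle point. Just one starting arrangement and conformer of the partners was followed. The profile also carries a barrier that comes to 8.7 kcal/mol for the way back. Counted from the start, the final form is 6.4 kcal/mol lower. One barrier of the step, forward or back, is near the error of the method.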